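Which bonds have to be made and broken in `C[Si](C)(C)[C:8]([CH2:5][CH2:3][CH:9]=[CH2:7])=[CH2:1]>>C[Si](C)(C)[C:8](=[CH2:5])[CH2:1][CH2:7][CH:9]=[CH2:3]`? C7-C1 forms and C3-C5 breaks. One new bond and one broken bond are all that the drawing asks for, but the double bonds have to shift as well.

Where do these atoms stand in the reactant? C8 carries the trimethylsilyl group and a double bond to the methylene end C1. C8 is bonded to the methylene carbon C5, C5 to the methylene carbon C3, C3 to C9, and C9 has a double bond to the terminal carbon C7. Read along the chain, the atoms are C1, C8, C5, C3, C9, C7: a line of six carbons with a double bond at each end and C3-C5 as the single bond at its centre.

What happens to the double bonds? C1 and C7 are the two ends of that line, so the new bond joins end to end. C5-C8 rises to a double bond. C9-C3 rises to a double bond. C8-C1 drops to a single bond. C7-C9 drops to a single bond. Every carbon keeps four bonds, and the whole change is a Cope rearrangement.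

What does the product look like? C8 still carries the trimethylsilyl group, and its double bond now goes to C5, the new methylene end. C8 is bonded to C1, C1 to C7, C7 to C9, and C9 has a double bond to C3. C1 has taken the place of C5, and C7 has taken the place of C3. Without the labels, the two sides are one and the same compound.

What shape do the reacting atoms take on the way? At the saddle point, C1, C8, C5, C3, C9 and C7 form a ring of six atoms, and the shape of this ring is a boat. Reactant and product, as drawn, are open chains.

How high is the barrier of this step?

Each number in a solvent rests on single points at the gas-phase geometries, in electronic energy at B3LYP-D3(BJ)/def2-SVP, and is set against the gas phase; the barrier is counted from the minimum at the reactant end of the path; up to 0.5 kcal/mol counts as about the same. For this step the calculation gives a barrier of 39.4 kcal/mol in the gas phase.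

In the conductor-like model acetonitrile lowers the barrier by 0.1 kcal/mol and toluene lowers it by 0.1 kcal/mol: both count as about the same as in the gas phase. In SMD acetonitrile lowers the barrier by 0.1 kcal/mol and toluene raises it by 0.1 kcal/mol: both count as about the same as in the gas phase. For each solvent the two continuum models, the conductor-like one and SMD, give barriers within 0.5 kcal/mol of each other.

Which atoms take part in the bond changes? The charges are IAO charges. The labelled atoms are C1, C8, C5, C3, C9 and C7, the carbons of the chain as drawn, and at them C7-C1 forms, C3-C5 breaks, C9-C3 rises to a double bond, C5-C8 rises to a double bond, C7-C9 drops to a single bond and C8-C1 drops to a single bond. The labelled atoms bear about as much charge, whatever its sign, at the transition state as at the reactant end of the path. Of every 100 steps computed alike whose labelled atoms bear about as much charge, signs aside, at the transition state, acetonitrile in the conductor-like model lowers the barrier in 51, leaves it about the same in 33 and raises it in 16: this step is one of the 33 with about the same barrier; in SMD acetonitrile leaves this step's barrier about the same.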